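`[N-:8]=[N+:6]=[O:7].C[C:2](C)=[CH:3]C1CCC1>>C[C:2]1(C)[N:8]=[N:6][O:7][C@@H:3]1C1CCC1`

`[N-:8]=[N+:6]=[O:7].COC[CH:3]=[C:2](C)C>>COC[C@@H:3]1[O:7][N:6]=[N:8][C:2]1(C)C`

Read from left to right, both reactions drawn here are of one class: each is a 1,3-dipolar cycloaddition of nitrous oxide to an alkene.

The one change between the two structures is the group on C3. The cyclobutyl member has a cyclobutyl ring there, joined through one of its four ring carbons, and the methoxymethyl member has a methoxymethyl group, a methylene carbon that carries a methoxy oxygen. In both members this group stands directly on an atom that gains a bond, and its own bonds are drawn alike on both sides of the arrow. Everything else is common to the two. The partner in each case is nitrous oxide, a chain of three atoms with N6 at the centre bearing a formal positive charge, O7 at one end, and N8 at the other end bearing a formal negative charge. Each alkene has a double bond between C2 and C3; C2 carries two methyl groups, and C3 carries one hydrogen beside the changed group. Two bonds form, O7-C3 and N8-C2, and no bond breaks as drawn. C3-C2 drops to a single bond, and O7-N6 drops to a single bond. Each product is a five-membered ring running through C2, N8, N6, O7 and C3, with a double bond between N8 and N6. The two methyl groups remain on C2, and the changed group remains on C3, now a ring carbon bonded to O7.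

Two barriers that lie 1.0 kcal/mol or less apart count as too close to call; both levels use one set of geometries, optimised at B3LYP-D3(BJ)/def2-SVP; every barrier below is an electronic energy in the gas phase; the zero of both barriers is the separated molecules.

The cyclobutyl member comes to a barrier of 22.5 kcal/mol at B3LYP-D3(BJ)/def2-SVP, the methoxymethyl member to one of 23.5 kcal/mol; with 1.0 kcal/mol between the two, the barriers are too close to call.

The cyclobutyl member's barrier stands at 28.0 kcal/mol and the methoxymethyl member's at 29.3 kcal/mol at ωB97M-V/def2-TZVP: the two lie 1.3 kcal/mol apart, and the cyclobutyl member has the lower barrier.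

Going from B3LYP-D3(BJ)/def2-SVP to ωB97M-V/def2-TZVP, the barrier of the cyclobutyl member moves by +5.5 kcal/mol, that of the methoxymethyl member by +5.8 kcal/mol; the gap, the methoxymethyl member's barrier less the cyclobutyl member's, goes from +1.0 kcal/mol to +1.3 kcal/mol: a move of 0.3 kcal/mol.

For the 214 pairs counted in this class, which 201 reactions make up, a barrier's move has a median size of 5.4 kcal/mol, a gap's move one of 0.4 kcal/mol, and eight of ten gaps move by no more than 0.9 kcal/mol; of the 120 pairs whose gap is called at B3LYP-D3(BJ)/def2-SVP, the order at ωB97M-V/def2-TZVP is the same in 100, the reverse in none and too close to call in 20; the count takes in this pair too.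

If a further pair of this class is in question, carry the gap over from B3LYP-D3(BJ)/def2-SVP to ωB97M-V/def2-TZVP unchanged and allow 0.9 kcal/mol, which covers eight cases of ten; against a gap's 0.4 kcal/mol, a barrier's own median move is 5.4 kcal/mol: twice as much or more; how true either level is lies outside these numbers.

This pair's gap moves by 0.3 kcal/mol, within the allowance of 0.9 kcal/mol; and an order that cannot be called at B3LYP-D3(BJ)/def2-SVP is called at ωB97M-V/def2-TZVP: the lower barrier is the cyclobutyl member's.

How often such an estimate holds was counted on some computed cases of the class; for further cases it may hold less often.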